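`C[C:3]#[N+:4][C-:5](c1c(F)c(F)c(F)c(F)c1F)[CH:7]=[C:8](C)[CH3:1]>>C/[CH:3]=[N:4]/[C:5](c1c(F)c(F)c(F)c(F)c1F)=[CH:7]\[C:8](C)=[CH2:1]`

`C[C:3]#[N+:4][C-:5](c1cc(F)cc(F)c1)[CH:7]=[C:8](C)[CH3:1]>>C/[CH:3]=[N:4]/[C:5](c1cc(F)cc(F)c1)=[CH:7]\[C:8](C)=[CH2:1]`

One class holds both reactions shown: taken from left to right as drawn, either one is a [1,6] shift of hydrogen from a methyl group, cis to the dipole on the far carbon of the vinyl group, to the nitrile carbon of a C-vinyl nitrile ylide, giving a 2-azatriene.

The pentafluorophenyl member and the 3,5-difluorophenyl member share one skeleton, and the labels C1, C3, N4, C5, C7, C8 and H1 mark the same atoms in both. On the left-hand side of each reaction stands the nitrile ylide. Its chain runs from C3, which carries a methyl group, through N4 and C5 to C7 and C8. N4 bears a formal positive charge and C5 a formal negative charge. C7 and C8 are joined by a double bond, and C8 carries two methyl groups, one of which is C1, with H1 among its hydrogens. On the right-hand side stands the azatriene, which has no formal charges. H1-C3 forms and H1-C1 breaks, leaving C1 as a methylene end. C1-C8 rises to a double bond, C7-C5 rises to a double bond, and C8-C7 drops to a single bond. The triple bond between the nitrile carbon and nitrogen on the left-hand side is a double bond on the right-hand side. One group differs between the members: the aryl ring, with fluorine on all five free ring positions in the pentafluorophenyl member, and on two positions, with hydrogen on the other three, in the 3,5-difluorophenyl member. On each side this ring sits on C5, the atom at one end of the new double bond to C7. It is next to N4 and C7, and further off from C3 and C1, the two carbons bonded to H1.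

The same structures, those optimised at B3LYP-D3(BJ)/def2-SVP, are used at both levels; either member's reaction energy is a difference between the reactant and the product, each at its lowest located minimum: right-hand side less left-hand side; lower means more negative or less positive, and a lower member is named only where the two differ by more than 1.0 kcal/mol; what is compared throughout is the electronic reaction energy in the gas phase. At B3LYP-D3(BJ)/def2-SVP the reaction energy of the pentafluorophenyl member is -18.5 kcal/mol and that of the 3,5-difluorophenyl member -18.1 kcal/mol; neither is named as the lower, since 0.4 kcal/mol is too close to call. At B3LYP-D3(BJ)/def2-TZVP, -20.4 kcal/mol is computed as the reaction energy of the pentafluorophenyl member, -18.9 kcal/mol as that of the 3,5-difluorophenyl member; the two differ by 1.5 kcal/mol, with the pentafluorophenyl member the lower. Subtracting the pentafluorophenyl member's reaction energy from the 3,5-difluorophenyl member's gives the energy of a formal exchange: the 3,5-difluorophenyl member's reaction forwards, the pentafluorophenyl member's backwards. The step from B3LYP-D3(BJ)/def2-SVP to B3LYP-D3(BJ)/def2-TZVP changes the reaction energy of the pentafluorophenyl member by -1.9 kcal/mol and that of the 3,5-difluorophenyl member by -0.8 kcal/mol; the difference between the two changes by 1.1 kcal/mol, from +0.4 kcal/mol to +1.5 kcal/mol. Within the class (123 counted pairs from 113 reactions), a pair's difference changes by a median of 0.4 kcal/mol, against 0.7 kcal/mol for a reaction energy alone, both as sizes; in eight pairs out of ten the change is 0.7 kcal/mol or less; of 88 pairs with a lower member at B3LYP-D3(BJ)/def2-SVP, that member is still the lower at B3LYP-D3(BJ)/def2-TZVP in 77, the other one in none, and the call is too close in 11; this pair is one of the pairs counted for the class. If a pair is a new one of this class, estimate the difference at B3LYP-D3(BJ)/def2-TZVP by the one at B3LYP-D3(BJ)/def2-SVP; eight times out of ten the two lie within 0.7 kcal/mol; the ranking is kept in 77 of 88 ranked pairs; single reaction energies are shifted more, but less than twice as much: 0.7 kcal/mol against 0.4 kcal/mol in the median; what is measured is the change of level, not the error of either level. This pair: a change of 1.1 kcal/mol in the difference, outside the 0.7 kcal/mol that covers eight pairs in ten; the call is too close at B3LYP-D3(BJ)/def2-SVP; at B3LYP-D3(BJ)/def2-TZVP the lower reaction energy belongs to the pentafluorophenyl member.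

How often such an estimate holds was counted on some computed cases of the class; for further cases it may hold less often.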